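`CCC[C-:2]([CH:1]=[CH2:5])[N+:4]#[C:3]C`

At the reactant end of the path stands an open chain that carries two formal charges on neighbouring atoms. C2 bears the negative charge and three substituents: a propyl group, the vinyl unit C1 and C5, and N4. N4 bears the positive charge and is triply bonded to C3, and C3 carries a methyl group. C1 carries one hydrogen and stands between C2 and C5, and C5 is a methylene end. C3 and C5 stand at the two ends of a chain of five atoms, running C5, C1, C2, N4, C3.

The step as drawn takes this chain to a ring: `CCC[C-:2]([CH:1]=[CH2:5])[N+:4]#[C:3]C>>CCC[C:2]1=[CH:1][CH2:5][C:3](C)=[N:4]1`. As drawn, from left to right, this step is a 1,5-electrocyclisation of a C-vinyl nitrile ylide.

One bond forms, C3-C5, and none breaks. Closing it joins the two ends of the chain, and the product is a neutral ring of five members, one of them nitrogen. In the drawn product, C1-C5 drops to a single bond, C3-N4 drops to a double bond and C2-C1 rises to a double bond. The propyl group on C2 and the methyl group on C3 take no part in the drawn bond changes. What the drawing leaves open is the course of these changes along the path.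

In what follows, energies are given in electronic energy at B3LYP-D3(BJ)/def2-SVP in the gas phase, unless something else is named, and a barrier is counted from the minimum at the reactant end of the path. Likewise, the bond orders are of Wiberg's kind, in the IAO basis. Along the path the bonds change in one stage.

Where does the transition state lie? The transition state comes at 33% of the stretch of the path in which the bonds change. The pair to read there is C3 and C5, the two atoms of the new bond. 33% into the stretch of the path in which the bonds change, the electronic energy at B3LYP-D3(BJ)/def2-SVP in the gas phase stands at 11.9 kcal/mol above the minimum at the reactant end of the path; C3-C5 is 2.44 Å long (bond order 0.32). How far has the bond change come at this transition state? Judged by how far the bond change has come at the transition state, 25% (under 40% early, over 60% late), the transition state is early; the per cent of the stretch says where it lies on the way, which is another measure.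

How high is the barrier? The climb comes out as an 11.9 kcal/mol barrier in electronic energy above the minimum at the reactant end of the path at B3LYP-D3(BJ)/def2-SVP in the gas phase. Beside it stands a 9.3 kcal/mol barrier in electronic energy above the minimum at the reactant end of the path at ωB97M-V/def2-TZVP//B3LYP-D3(BJ)/def2-SVP in the gas phase.

The account returns to C3 and C5 at a further point of the stretch. 99% into the stretch of the path in which the bonds change, the electronic energy at B3LYP-D3(BJ)/def2-SVP in the gas phase stands at 30.6 kcal/mol below the minimum at the reactant end of the path; C3-C5 is 1.66 Å long (bond order 0.95). The point at 99% of that stretch is not the path's end: its energy stands 12.3 kcal/mol above the minimum at the product end of the path. The step has a reaction energy of -42.9 kcal/mol in electronic energy between the minima at the two ends of the path at B3LYP-D3(BJ)/def2-SVP in the gas phase. B3LYP-D3(BJ)/def2-SVP puts this step's reaction energy too high: on the same geometries ωB97M-V/def2-TZVP gives -51.7 kcal/mol.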